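I start with the ring, `FC(F)[C:6]1=[CH:3][CH2:9][N:7]=[N:1][CH2:8]1`. It has six members. A difluoromethyl group sits on C6. C6 carries the double bond to C3. C9 links C3 to N7, and C8 links C6 to N1. N1 and N7 share a double bond. So C8 and C9 are the two methylene carbons, each bonded to a nitrogen.

Now I ask what has to change. C9-N7 breaks. C8-N1 breaks. C3-C6 drops to a single bond. C9-C3 rises to a double bond. C6-C8 rises to a double bond. N1-N7 ends as a triple bond. That leaves `C=CC(=C)C(F)F` and `N#N`.

The forecaster pictured a concerted retro-cycloaddition with both carbon-nitrogen bonds stretching at once. The forecaster reasoned that the growing pi bonds should partly repay that stretching. The forecaster thought that the new triple bond and the conjugated diene should make the step strongly favourable in energy. It argued that a favourable product side should bring an early transition state. The forecaster judged that the difluoromethyl group would have a small influence on the barrier.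

I note that and turn to the energies. The level is ωB97M-V/def2-TZVP//B3LYP-D3(BJ)/def2-SVP in the gas phase and the energies are given in electronic energy, unless something else is named; a barrier is counted from the reactant at its lowest located minimum. The calculation places the saddle point at a 13.3 kcal/mol barrier in electronic energy above the reactant at its lowest located minimum at ωB97M-V/def2-TZVP//B3LYP-D3(BJ)/def2-SVP in the gas phase. As to the climb, the blind forecast of 35.0 kcal/mol for the barrier in electronic energy above the reactant at its lowest located minimum at ωB97M-V/def2-TZVP//B3LYP-D3(BJ)/def2-SVP in the gas phase came out 21.7 kcal/mol too high.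

Next I take the whole step, from ring to separated products. Here I find a -35.0 kcal/mol reaction energy in electronic energy between the separate, relaxed molecules of the two sides at ωB97M-V/def2-TZVP//B3LYP-D3(BJ)/def2-SVP in the gas phase. The blind forecast of -46.0 kcal/mol for the reaction energy in electronic energy between the separate, relaxed molecules of the two sides at ωB97M-V/def2-TZVP//B3LYP-D3(BJ)/def2-SVP in the gas phase came out 11.0 kcal/mol too low.

I go back to the barrier and ask where the count begins. There is a second place to start it. The path itself gives a 13.0 kcal/mol barrier in electronic energy above the minimum at the reactant end of the path at ωB97M-V/def2-TZVP//B3LYP-D3(BJ)/def2-SVP in the gas phase.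

Now I keep the geometries and change the method. With the saddle point and the minima on both sides kept as optimised at B3LYP-D3(BJ)/def2-SVP, the barrier in electronic energy above the reactant at its lowest located minimum in the gas phase comes to 10.1 kcal/mol at B3LYP-D3(BJ)/def2-SVP, 8.9 kcal/mol at B3LYP-D3(BJ)/def2-TZVP, 14.4 kcal/mol at ωB97X-D/6-311+G(d,p) and 13.3 kcal/mol at ωB97M-V/def2-TZVP. I compare each with the geometry's own level. Within the same functional, going from B3LYP-D3(BJ)/def2-SVP to B3LYP-D3(BJ)/def2-TZVP//B3LYP-D3(BJ)/def2-SVP, in electronic energy in the gas phase, lowers the barrier, counted from the reactant at its lowest located minimum, by 1.3 kcal/mol. With the other functional, going from B3LYP-D3(BJ)/def2-SVP to ωB97X-D/6-311+G(d,p)//B3LYP-D3(BJ)/def2-SVP, in electronic energy in the gas phase, raises the barrier, counted from the reactant at its lowest located minimum, by 4.2 kcal/mol.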